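To make in `C1CC1[N+:3](=[CH2:6])[O-:4].C[C:7]#[C:2]C1OCCO1>>C[C:7]1=[C:2](C2OCCO2)[O:4][N:3](C2CC2)[CH2:6]1`: the bonds C6-C7 and O4-C2. On the left, `[CH2:6]=[N+:3]([O-:4])C1CC1` has C6 as a methylene end, double-bonded to N3. N3 carries the cyclopropyl group and the positive charge, and O4, bonded to N3, carries the negative charge. In `C[C:7]#[C:2]C1OCCO1`, C7 and C2 are joined by a triple bond, with a methyl group on C7 and a dioxolane ring on C2. C6 has to bond to C7 and O4 to C2, so a ring closes. C6-N3 drops to a single bond, and C7-C2 goes from triple to double as drawn. In the product, `C[C:7]1=[C:2](C2OCCO2)[O:4][N:3](C2CC2)[CH2:6]1`, the new ring runs C7, C2, O4, N3, C6 and back to C7, five atoms as drawn, with the cyclopropyl group still on N3 and the dioxolane ring still on C2.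

The step drawn here, read from left to right, is a 1,3-dipolar cycloaddition of a nitrone to an alkyne.

At the saddle point the reacting atoms form a ring of five atoms. That saddle point and the minima on both sides were optimised at B3LYP-D3(BJ)/def2-SVP in gas phase. Every other level in these notes is a single point on those same structures.

Questions to keep open for now: how high is the barrier at the level of the geometry? What does the dispersion term contribute to it? How far from that value do the single points land?

Convention for these notes: unless something else is named, barriers are counted from the complex of the two partners and given in electronic energy, in the gas phase, at B3LYP-D3(BJ)/def2-SVP.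

Starting value: the step carries a barrier that comes to 15.6 kcal/mol above the complex of the two partners, in electronic energy at B3LYP-D3(BJ)/def2-SVP in the gas phase. Alongside it comes a -40.1 kcal/mol reaction energy between the minima at the two ends of the path, in electronic energy at B3LYP-D3(BJ)/def2-SVP in the gas phase.

Now the dispersion term. Strip it off and what stays is a barrier that comes to 18.4 kcal/mol above the complex of the two partners, in electronic energy at B3LYP/def2-SVP//B3LYP-D3(BJ)/def2-SVP in the gas phase. At B3LYP-D3(BJ)/def2-SVP, in electronic energy, the D3(BJ) dispersion term lowers the barrier, counted from the complex of the two partners, by 2.8 kcal/mol. Next to that barrier stands a -36.7 kcal/mol reaction energy between the minima at the two ends of the path, in electronic energy at B3LYP/def2-SVP//B3LYP-D3(BJ)/def2-SVP in the gas phase.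

Now another functional on the same basis set: ωB97X-D/def2-SVP. Here the calculation arrives at a barrier that comes to 17.6 kcal/mol above the complex of the two partners, in electronic energy at ωB97X-D/def2-SVP//B3LYP-D3(BJ)/def2-SVP in the gas phase. From B3LYP-D3(BJ)/def2-SVP to ωB97X-D/def2-SVP//B3LYP-D3(BJ)/def2-SVP the barrier, counted from the complex of the two partners, rises by 2.0 kcal/mol; both barriers are in electronic energy in the gas phase. Its companion for the two ends of the step is a -46.2 kcal/mol reaction energy between the minima at the two ends of the path, in electronic energy at ωB97X-D/def2-SVP//B3LYP-D3(BJ)/def2-SVP in the gas phase.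

Then functional and basis set both change, with PBE0-D3(BJ)/def2-TZVP. This time the step comes out with a barrier that comes to 15.8 kcal/mol above the complex of the two partners, in electronic energy at PBE0-D3(BJ)/def2-TZVP//B3LYP-D3(BJ)/def2-SVP in the gas phase. From B3LYP-D3(BJ)/def2-SVP to PBE0-D3(BJ)/def2-TZVP//B3LYP-D3(BJ)/def2-SVP the barrier, counted from the complex of the two partners, moves by 0.2 kcal/mol: the two values count as about the same; both barriers are in electronic energy in the gas phase. Last entry for these notes: a -43.6 kcal/mol reaction energy between the minima at the two ends of the path, in electronic energy at PBE0-D3(BJ)/def2-TZVP//B3LYP-D3(BJ)/def2-SVP in the gas phase.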